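I start with what is drawn. In `C1CC1[C:7]#[N+:2][O-:1]` a cyclopropyl ring sits on C7, and O1 carries the formal negative charge. In `CN(C)/[CH:4]=[CH:8]/C#N` the dimethylamino group sits on C4 and the cyano group on C8. C7-C4 forms and O1-C8 forms, so a five-membered ring closes in `CN(C)[C@@H]1C(C2CC2)=NO[C@H]1C#N`. The reacting atoms make a ring of five at the transition state.

How high is the climb? The forecaster reasoned that the amino group on the alkene would narrow the frontier gap. It thought that the cyclopropyl group would get in the way hardly at all. I would therefore expect an easy approach. For the reaction energy, the forecaster argued that two pi bonds would be traded for two sigma bonds in a relaxed ring. It expected the lost conjugation between the amino and cyano groups to take something back.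

Now I need a convention: energies are given in electronic energy at ωB97M-V/def2-TZVP//B3LYP-D3(BJ)/def2-SVP in the gas phase, unless something else is named, and a barrier is counted from the separated molecules. The saddle point comes with a barrier of 21.6 kcal/mol in electronic energy above the separated molecules at ωB97M-V/def2-TZVP//B3LYP-D3(BJ)/def2-SVP in the gas phase. On the height, the blind forecast of 12.0 kcal/mol for the barrier in electronic energy above the separated molecules at ωB97M-V/def2-TZVP//B3LYP-D3(BJ)/def2-SVP in the gas phase lies 9.6 kcal/mol under the calculated value. The product side is reached with a -35.1 kcal/mol reaction energy in electronic energy between the separate, relaxed molecules of the two sides at ωB97M-V/def2-TZVP//B3LYP-D3(BJ)/def2-SVP in the gas phase. The blind forecast of -38.0 kcal/mol for the reaction energy in electronic energy between the separate, relaxed molecules of the two sides at ωB97M-V/def2-TZVP//B3LYP-D3(BJ)/def2-SVP in the gas phase lies 2.9 kcal/mol under the calculated value.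

Next I change the kind of energy. Zero-point energy is the vibrational energy that a molecule keeps even in its lowest state. Adding it, I get a barrier of 22.2 kcal/mol in electronic energy with zero-point energy above the separated molecules at ωB97M-V/def2-TZVP//B3LYP-D3(BJ)/def2-SVP in the gas phase. The thermal step is next, with a barrier of 21.5 kcal/mol in enthalpy above the separated molecules at ωB97M-V/def2-TZVP//B3LYP-D3(BJ)/def2-SVP in the gas phase. Then the free energy: going from electronic energy to free energy (harmonic, 1 atm) at B3LYP-D3(BJ)/def2-SVP in the gas phase raises the barrier, counted from the separated molecules, by 13.8 kcal/mol. I note a barrier of 35.4 kcal/mol in free energy (harmonic, 1 atm) above the separated molecules at ωB97M-V/def2-TZVP//B3LYP-D3(BJ)/def2-SVP in the gas phase. With the low modes treated, the same saddle point has a barrier of 36.1 kcal/mol in free energy (low modes after Grimme, 1 atm) above the separated molecules at ωB97M-V/def2-TZVP//B3LYP-D3(BJ)/def2-SVP in the gas phase. Changing the standard state leaves me with a barrier of 34.2 kcal/mol in free energy (low modes after Grimme, 1 M) above the separated molecules at ωB97M-V/def2-TZVP//B3LYP-D3(BJ)/def2-SVP in the gas phase.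

Now the starting point. From where else can I count? The other count yields a barrier of 29.9 kcal/mol in electronic energy above the complex of the two partners at ωB97M-V/def2-TZVP//B3LYP-D3(BJ)/def2-SVP in the gas phase. In free energy the complex as zero brings a barrier of 31.3 kcal/mol in free energy (low modes after Grimme, 1 atm) above the complex of the two partners at ωB97M-V/def2-TZVP//B3LYP-D3(BJ)/def2-SVP in the gas phase. How far apart do the two zeros lie at the level of the geometry? There, counted from the complex of the two partners the barrier in electronic energy at B3LYP-D3(BJ)/def2-SVP in the gas phase is 10.7 kcal/mol higher than counted from the separated molecules. Keep basis-set superposition in mind: with a double-zeta basis, partners that sit close use each other's basis functions, so the complex and the saddle point both come out a few kcal/mol too low relative to the separated molecules.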